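The groups at the reacting atoms can be read off the reaction as drawn: `[CH:1]#[N+:8][CH2-:2].COC(=O)[C:5](CO)=[CH2:4]>>COC(=O)[C@@:5]1(CO)[CH:1]=[N:8][CH2:2][CH2:4]1`. The step drawn here, read from left to right, is a 1,3-dipolar cycloaddition of a nitrile ylide to an alkene. The ylide is a chain of three heavy atoms, C1, N8 and C2. C1 is a methine carbon with one hydrogen, tied to N8 by a triple bond as drawn. N8 carries the formal positive charge and bears no hydrogen. C2 is a methylene carbon with two hydrogens and the formal negative charge, and a single bond joins it to N8. The ylide has no substituent beyond these hydrogens. The alkene has one carbon-carbon double bond, C5-C4, with unlike ends. C4 is a bare methylene end with two hydrogens. C5 has no hydrogen: it bears a methyl ester group, attached through the carbonyl carbon, and a hydroxymethyl group, attached through its methylene carbon. The ester and the hydroxyl group stand unchanged on both sides of the drawn reaction. Two bonds form in this step. C1-C5 joins the methine end of the ylide to the substituted carbon of the alkene, and C2-C4 joins the methylene end of the ylide to the methylene end of the alkene. C5-C4 drops to a single bond. The product holds a new five-membered ring of one nitrogen and four carbons, and it is drawn without formal charges. In this ring the methine carbon keeps its hydrogen and has a double bond to nitrogen. C5 now bears four different carbon substituents and is a stereocentre, with the configuration drawn. Both barriers are electronic energies in the gas phase, counted from the complex of the two partners, on geometries from B3LYP-D3(BJ)/def2-SVP. The two molecules first bind to a complex that lies 4.9 kcal/mol below them at M06-2X/def2-TZVP; from the separated molecules the saddle point stands at 1.1 kcal/mol: the barriers here count from the complex, where the climb starts. This step's barrier is 6.0 kcal/mol at M06-2X/def2-TZVP and 5.9 kcal/mol at ωB97M-V/def2-TZVP: it moves by -0.1 kcal/mol. Over 193 steps of the class, computed alike, that change has a median of 0.0 kcal/mol; its middle eight tenths run from -0.3 kcal/mol to +0.5 kcal/mol: this step lies inside that span. The class's median move, 0.0 kcal/mol, is small: what counts on a next step of this class computed alike is the allowance: the barrier at M06-2X/def2-TZVP with the median added came within 0.5 kcal/mol of the barrier at ωB97M-V/def2-TZVP in eight of ten or more of these steps. For this step too the sum came within the allowance: 6.0 kcal/mol, 0.1 kcal/mol from its barrier at ωB97M-V/def2-TZVP; without the median added the miss is 0.1 kcal/mol; this step is itself among the 193 steps counted.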